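Where between its two ends does the saddle point of the following step lie? The step is drawn as `N#C[C:2](=[CH2:8])[CH-:7][N+:9]#[C:1]c1ccncc1>>N#C[C:2]1=[CH:7][N:9]=[C:1](c2ccncc2)[CH2:8]1`. The step drawn here, read from left to right, is a 1,5-electrocyclisation of a C-vinyl nitrile ylide. On the left stands an open chain of five atoms: C8, C2, C7, N9 and C1. The methylene end C8 is double-bonded to C2, which also carries the cyano group. C7 bears the formal negative charge and N9 the formal positive charge, and C1, triple-bonded to N9, carries the pyridine ring. The product holds a five-membered ring. One bond forms, C1-C8, and it joins the two ends of the chain. The drawn bonds inside the chain are rewritten in the same step: C2-C8 drops to a single bond, C7-C2 rises to a double bond, and the triple bond C1-N9 becomes a double bond.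

How long is the new bond at the saddle point, and how far has each of these bonds travelled? The optimised saddle point has C1-C8 measuring 2.46 Å at the transition state, against C1-C8 measuring 1.51 Å at the product end of the path. For the bonding picture, charges are IAO charges and bond orders are Wiberg bond orders in the IAO basis, at B3LYP-D3(BJ)/def2-SVP. The new bond shows a bond order of 0.32 for C1-C8 at the transition state, and C1-C8 has covered 25% of the way to its product bond order. Within the chain, the same structure shows a bond order of 1.51 for C2-C8, a bond order of 1.26 for C7-C2 and a bond order of 1.89 for C1-N9. The saddle point is early.

Do the two atoms that have to bond change their charges on the way up? The two atoms enter the step with a charge of 0.06 e on C1 at the reactant end of the path and a charge of -0.28 e on C8. The saddle point carries a charge of 0.06 e on C1 at the transition state and a charge of -0.31 e on C8.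

What lies between the open chain and the ring, and how high is the climb? The path has a single stage. For the energies, unless something else is named, barriers are counted from the minimum at the reactant end of the path and given in electronic energy, in the gas phase, at ωB97M-V/def2-TZVP//B3LYP-D3(BJ)/def2-SVP. The climb to the saddle point comes out as a barrier of 8.2 kcal/mol at ωB97M-V/def2-TZVP//B3LYP-D3(BJ)/def2-SVP in the gas phase, in electronic energy, above the minimum at the reactant end of the path. The step ends with a reaction energy of -54.9 kcal/mol at ωB97M-V/def2-TZVP//B3LYP-D3(BJ)/def2-SVP in the gas phase, in electronic energy, between the minima at the two ends of the path.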